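Student: What does the barrier of this step come to in two kinds of calculation, and what do I allow for on a next step of its class?

Tutor: Take the reaction as drawn, `O=[C:1]([N:2]=[N+:4]=[N-:9])[CH2:8]Cl>>[N:9]#[N:4].O=[C:1]=[N:2][CH2:8]Cl`, and look at what sits on the reacting atoms.

The step drawn here, read from left to right, is a Curtius rearrangement.

The reactant, `[N-:9]=[N+:4]=[N:2][C:1](=O)[CH2:8]Cl`, is chloroacetyl azide. Its carbonyl carbon C1 bears three groups: the carbonyl oxygen, the azide group through N2, and the chloromethyl group through C8. C8 carries a chlorine and two hydrogens, and it stands two bonds away from N2, with C1 between them. The azide group is a chain of three nitrogens. N2 has a single bond to C1 and a double bond to N4, N4 carries the formal plus charge, and N9, double-bonded to N4, carries the formal minus charge.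

Now the changes. Two bonds break: N2-N4, inside the azide chain, and C8-C1, which holds the chloromethyl group on the carbonyl carbon. One bond forms: C8-N2. The chloromethyl group thus exchanges C1 for N2 as its partner in the same step. The chlorine and the two hydrogens stay on C8, and the oxygen stays on C1.

Two molecules result. N4 and N9 make up `N#N`, the nitrogen molecule, held by a new triple bond. The other is `O=[C:1]=[N:2][CH2:8]Cl`, chloromethyl isocyanate, in which C1-N2 is a new double bond: C1 now bears the oxygen and N2, and N2 bears C1 and C8. Neither product carries a formal charge.

Barriers from the reactant at its lowest located minimum, in electronic energy, in the gas phase, on geometries optimised at B3LYP-D3(BJ)/def2-SVP.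

This step's barrier reads 32.2 kcal/mol at M06-2X/def2-TZVP and 28.2 kcal/mol at ωB97M-V/def2-TZVP, a move by -4.0 kcal/mol.

Its class, 203 steps computed alike, has a median of -3.8 kcal/mol for that change, with eight of ten from -4.3 kcal/mol to -3.4 kcal/mol: this step lies inside that span.

In eight of ten or more of these steps the class's median, added to the barrier at M06-2X/def2-TZVP, gave the barrier at ωB97M-V/def2-TZVP to within 0.5 kcal/mol: on a next step of the class computed alike allow for that much.

On this step itself 32.2 kcal/mol with the median added gives 28.4 kcal/mol, 0.2 kcal/mol from the 28.2 kcal/mol at ωB97M-V/def2-TZVP: within that allowance.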